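In `Clc1cccc(C/[CH:7]=[O+:2]/[BH3-:9])c1>>Clc1cccc(C[CH2:7][O:2][BH2:9])c1`, the carbon C7 carries one hydrogen and a methylene group, and that methylene group links it to a benzene ring with a chlorine atom meta to the chain. The remaining neighbour of C7 is O2, joined to it by a double bond. O2 is singly bonded to the boron atom B9, which carries three hydrogens, one of them H9. The reactant is an aldehyde bound through its oxygen to borane, drawn with a formal positive charge on O2 and a formal negative charge on B9. One hydrogen moves in this step: H9 passes from boron to the carbonyl carbon, as the B9-H9 bond breaks and the H9-C7 bond forms. The C7-O2 bond drops to a single bond, and neither O2 nor B9 is drawn with a formal charge any more. The product is an alkoxyborane, in which C7 now bears two hydrogens and has become a methylene carbon, and B9 now bears two hydrogens.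

We have computed 44 reactions of this reaction's class ourselves and counted them into a card (the numbers of one class's reactions, counted together); as drawn, each of them is a hydride shift from boron to carbon in the Lewis adduct of a borane and a carbonyl compound; without exception they start from the adduct of an aldehyde whose formyl group stands on a CH2 group, and borane or dimethylborane, and have their barrier counted from that adduct, not from the free reactants. A barrier counts from the minimum at the reactant end of the path; all energies are electronic, at ωB97M-V/def2-TZVP//B3LYP-D3(BJ)/def2-SVP in the gas phase. With 12.6 kcal/mol as their median, eight of ten of the card's barriers fall between 9.7 kcal/mol and 14.0 kcal/mol. Estimating each member by the median of all the others gives a mean absolute error of 1.6 kcal/mol, and 73% of the members come out within two kcal/mol. The other members' median gives this reaction 12.5 kcal/mol. The barrier that the calculation finds for this reaction is 13.5 kcal/mol. The range of eight in ten of the card's barriers has this one inside it. The estimate is 1.0 kcal/mol too low; this miss is smaller than the card's mean error, 1.6 kcal/mol. At the saddle point, H9-C7 spans 1.92 Å to 2.12 Å over the card's middle eight tenths, is estimated at 2.03 Å and calculated at 2.12 Å; B9-H9 spans 1.24 Å to 1.26 Å over the card's middle eight tenths, is estimated at 1.25 Å and calculated at 1.24 Å.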